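`C[C@H:5]([CH:7]=[CH2:3])[O:1][C:2](C)=[CH2:8]`

What does this ether become, and which bonds change?

Methyl groups sit on two of the reacting atoms, C5 and C2, in the step as drawn: `C[C@H:5]([CH:7]=[CH2:3])[O:1][C:2](C)=[CH2:8]>>C/[CH:5]=[CH:7]\[CH2:3][CH2:8][C:2](C)=[O:1]`.

The step drawn here, read from left to right, is a Claisen-type [3,3]-sigmatropic rearrangement of an allyl vinyl or allyl aryl ether, sulfide or amine.

On the left stands an ether with O1 between C5 and C2. C5 also bears a hydrogen and is a stereocentre as drawn, and it is bonded to C7, the inner carbon of a vinyl group whose methylene end is C3. C2 is double-bonded to the methylene end C8. On the right stands an open-chain ketone with a cis alkene between C5 and C7. The new bond is C8-C3, which joins the two methylene ends, and O1-C5 is gone. C2-O1 rises to a double bond, and C5-C7 rises to a double bond. C8-C2 drops to a single bond, and C7-C3 drops to a single bond.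

All energies are electronic energies in the gas phase; the geometries come from B3LYP-D3(BJ)/def2-SVP and stay the same at both levels; each reaction energy is taken between the reactant and the product, each at its lowest located minimum. This step's reaction energy reads -16.9 kcal/mol at M06-2X/def2-TZVP and -18.9 kcal/mol at ωB97M-V/def2-TZVP: a shift of -2.0 kcal/mol. For this class (2,197 counted steps), the shift has a median of -2.6 kcal/mol, eight of ten from -3.4 kcal/mol to -1.4 kcal/mol; among those counted, this step lies inside that span. Given a further step of the class, the reaction energy at ωB97M-V/def2-TZVP is estimated as the one at M06-2X/def2-TZVP less 2.6 kcal/mol, allowing 1.2 kcal/mol, as far as that span reaches from the median; it is the shift's spread that the margin measures: how near either level comes to the true value is another matter. This step by the rule: -16.9 kcal/mol less 2.6 kcal/mol comes to -19.5 kcal/mol; the calculation at ωB97M-V/def2-TZVP has -18.9 kcal/mol; the difference, 0.6 kcal/mol, is inside the margin.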